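`CC(C)[C:2]#[N+:9][O-:8].CO[C:3]#[CH:6]`

An isopropyl group sits on C2, a methoxy group sits on C3, and one hydrogen sits on C6 in the labelled reaction `CC(C)[C:2]#[N+:9][O-:8].CO[C:3]#[CH:6]>>CO[c:3]1[c:2](C(C)C)[n:9][o:8][cH:6]1`. The step drawn here, read from left to right, is a 1,3-dipolar cycloaddition of a nitrile oxide to an alkyne. The isopropyl group joins C2 through a carbon that bears two methyl groups and one hydrogen, and the methoxy group joins C3 through its oxygen. In the reactant `CC(C)[C:2]#[N+:9][O-:8]`, C2 is triple-bonded to N9, N9 is singly bonded to O8, N9 carries a formal positive charge and O8 a formal negative charge. The reactant `[CH:6]#[C:3]OC` is a terminal alkyne whose triple bond is C3-C6. The product `CO[c:3]1[cH:6][o:8][n:9][c:2]1C(C)C` is an isoxazole, a ring of five atoms that runs C3, C2, N9, O8, C6 and back to C3, with no formal charge on any atom. Two bonds are new on the product side: C2-C3 forms between the carbon of the nitrile oxide and the alkyne carbon that bears oxygen, and O8-C6 forms between the oxide oxygen and the alkyne carbon that bears hydrogen. C2-N9 and C3-C6, triple bonds on the reactant side, stand as ring bonds on the product side. The isopropyl and methoxy groups stand on neighbouring ring atoms. The comparison is of electronic energies in the gas phase; both levels are run on one set of geometries, from B3LYP-D3(BJ)/def2-SVP; by reaction energy is meant the difference between the separate, relaxed molecules of the two sides. At B3LYP-D3(BJ)/def2-SVP this step's reaction energy is -85.3 kcal/mol; at ωB97M-V/def2-TZVP it is -87.4 kcal/mol, a shift of -2.1 kcal/mol. Among the 231 steps counted for this class, the median shift is -3.5 kcal/mol and eight of ten fall between -4.5 kcal/mol and -2.6 kcal/mol; among those counted, this step lies over that span. For a further step of this class, the estimate of the reaction energy at ωB97M-V/def2-TZVP is the value at B3LYP-D3(BJ)/def2-SVP less 3.5 kcal/mol, usually to within 1.0 kcal/mol (how far that span reaches from its median); such a margin covers the move from one level to the other and says nothing of the error left at the second. On this step: -85.3 kcal/mol less 3.5 kcal/mol gives -88.8 kcal/mol; the calculation at ωB97M-V/def2-TZVP has -87.4 kcal/mol, 1.4 kcal/mol away, outside the margin.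

How often such an estimate holds was counted on some computed cases of the class; for further cases it may hold less often.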